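Which bonds have to be made and broken in `C[C:5](/[CH:4]=[N:1]/c1ccncc1)=[N+:7]=[N-:8]>>C[c:5]1[cH:4][n:1](-c2ccncc2)[n:8][n:7]1`?

As drawn, from left to right, this step is a ring closure of an alpha-diazoimine to a 1,2,3-triazole.

Start with N1-N8, the one new bond: it forms between the imine nitrogen N1 and the end nitrogen N8 of the diazo group. No bond on the drawing breaks outright. N1-C4 is the double bond of the imine in the reactant, and it drops to a single bond in the product. C4-C5 is a single bond in the reactant, and it rises to a double bond, while C5-N7 drops from a double bond to a single bond. Now look at what each reacting atom carries. In the open-chain reactant, C5 holds a methyl group and the diazo group, whose inner nitrogen N7 bears a formal plus charge and whose end nitrogen N8 bears a formal minus charge. C4 carries one hydrogen. N1 carries a pyridine ring, joined through the ring carbon opposite the pyridine nitrogen. The product has no formal charges, and its atoms N1, N8, N7, C5 and C4 make up a five-membered ring with three adjacent nitrogens.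

No structure was relaxed in a solvent model: each such model acts on the gas-phase geometries as they are; the barriers told here are electronic energies, all at B3LYP-D3(BJ)/def2-SVP; every barrier is taken from the minimum at the reactant end of the path. This step has a barrier of 6.9 kcal/mol in the gas phase and one of 7.7 kcal/mol in a conductor-like polarizable continuum model of acetonitrile, and the shift is +0.8 kcal/mol. Among the steps counted for the class, 39 in all, the shifts centre on a median of +0.8 kcal/mol, with eight of ten inside +0.7 kcal/mol to +1.0 kcal/mol; this step belongs to those counted and lies within that span. Turning to a further step of this class, the barrier in the conductor-like model of acetonitrile is estimated as the one in the gas phase plus 0.8 kcal/mol, the margin being 0.2 kcal/mol, the span's greatest distance from the median; the margin takes up the spread of the shift: how near a continuum model comes to a real solvent is another matter. For the step at hand, 6.9 kcal/mol plus 0.8 kcal/mol gives 7.7 kcal/mol, the very value computed in the conductor-like model of acetonitrile, to the tenth; without the 0.8 kcal/mol of the rule the gap is 0.8 kcal/mol.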